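Around the reacting atoms of `CC(C)[C:3]([O:2][CH2:6][CH:5]=[CH2:7])=[S:9]>>CC(C)[C:3](=[O:2])[S:9][CH2:7][CH:5]=[CH2:6]`, an isopropyl group sits on C3, which also bears the doubly bonded sulfur S9 and the singly bonded oxygen O2. As drawn, from left to right, this step is a concerted [3,3] rearrangement of an O-allylic thiono compound to the S-allylic thiolo compound. O2 carries the allyl chain: methylene carbon C6, then methine carbon C5, then terminal methylene carbon C7, with a double bond between C5 and C7. O2-C6 breaks and S9-C7 forms. C3-S9 drops to a single bond and C3-O2 rises to a double bond; C5-C7 drops to a single bond and C6-C5 rises to a double bond. In the product `[CH2:6]=[CH:5][CH2:7][S:9][C:3](=[O:2])C(C)C`, C3 is a carbonyl carbon, S9 bears the allyl chain through C7, and C6 is the terminal methylene carbon. Gas phase, electronic energies, barriers from the reactant at its lowest located minimum; the geometries come from B3LYP-D3(BJ)/def2-SVP. From B3LYP/def2-SVP to B3LYP-D3(BJ)/def2-SVP this step's barrier goes from 29.2 kcal/mol to 27.6 kcal/mol: by -1.6 kcal/mol. The class's own record, 201 steps computed alike: a median move of -2.2 kcal/mol, eight of ten from -3.5 kcal/mol to -1.0 kcal/mol: this step lies inside that span. The barrier at B3LYP-D3(BJ)/def2-SVP of a next step computed alike is estimated by its barrier at B3LYP/def2-SVP with the class's median added, give or take 1.3 kcal/mol: the sum lay that near in eight of ten or more of the steps counted. With nothing added this step's barriers at B3LYP/def2-SVP and at B3LYP-D3(BJ)/def2-SVP lie 1.6 kcal/mol apart; the sum with the median, 27.0 kcal/mol, is 0.6 kcal/mol off, within the allowance. This step belongs to the 201 steps counted.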